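Question: how does the fragmentation `C[CH:3](/[N:6]=[CH:8]\N)[CH:7](N)[NH2:9]>>[H]/[N:9]=[CH:7]\N.C/[CH:3]=[N:6]/[CH2:8]N` run along its path, where does its transition state lie, and how high is the barrier?

Start with the reactant `C[CH:3](/[N:6]=[CH:8]\N)[CH:7](N)[NH2:9]` as drawn. C3 carries a methyl group, the imine nitrogen N6 and the carbon C7. C7 carries two amino groups, and one of them is N9 with the hydrogen H9. N6 is doubly bonded to C8, and C8 bears an amino group of its own. The products are `[H]/[N:9]=[CH:7]\N`, built around C7 and N9, and `C/[CH:3]=[N:6]/[CH2:8]N`, built around C3, N6 and C8. Reading one side against the other gives the changes. C8-H9 forms. N9-H9 breaks. C7-C3 breaks. C7-N9 rises to a double bond, C3-N6 rises to a double bond, and C8-N6 drops to a single bond. At the transition state the reacting atoms form a ring of six atoms.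

What would one expect from these structures alone? The forecaster reasoned that the two nitrogen atoms on C7 would share the electron deficiency that a stretching C7-C3 bond leaves there. It reasoned that the electron pair of this bond would be passed on through C3 and N6 to C8, so that C8 would become the site that takes up H9 as a proton. The forecaster concluded that C7-C3 should stretch before the hydrogen moves, and that the path should therefore show two stages through one transition state. The forecaster judged that heavy atoms far along and a hydrogen only starting should place the transition state centrally. The forecaster thought that the support given to C7 and the gain of a conjugated product would make the barrier smaller than in an all-carbon case.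

Now the path itself. Two conventions come in front of the numbers: unless something else is named, an energy here is an electronic energy at B3LYP-D3(BJ)/def2-SVP in the gas phase, and a barrier is counted from the minimum at the reactant end of the path; and by bond order is meant the Wiberg bond order in the IAO basis.

The thing to look at on the climb is the carbon-carbon bond set against the two bonds to H9: at 26% of the stretch of the path in which the bonds change the electronic energy at B3LYP-D3(BJ)/def2-SVP in the gas phase is 28.3 kcal/mol above the minimum at the reactant end of the path, with C8-H9 at 2.05 Å (bond order 0.03), N9-H9 at 1.03 Å (0.87), C7-C3 at 2.10 Å (0.63).

Where does the top of the path come? In the calculation the transition state lies at 64% of the stretch of the path in which the bonds change. The height of that top is a 46.4 kcal/mol barrier in electronic energy above the minimum at the reactant end of the path at B3LYP-D3(BJ)/def2-SVP in the gas phase. On the same geometries the second method gives a 56.7 kcal/mol barrier in electronic energy above the minimum at the reactant end of the path at ωB97M-V/def2-TZVP//B3LYP-D3(BJ)/def2-SVP in the gas phase. On the height, the blind forecast of 32.0 kcal/mol for the barrier in electronic energy above the minimum at the reactant end of the path at B3LYP-D3(BJ)/def2-SVP in the gas phase was 14.4 kcal/mol too low.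

Beyond the top, look at where H9 now stands between N9 and C8, and at what remains between C7 and C3: at 75% of the stretch of the path in which the bonds change the electronic energy at B3LYP-D3(BJ)/def2-SVP in the gas phase is 37.5 kcal/mol above the minimum at the reactant end of the path, with C8-H9 at 1.19 Å (bond order 0.69), N9-H9 at 1.53 Å (0.20), C7-C3 at 2.51 Å (0.09).

Which bond goes when? For the carbon-carbon bond, C7-C3 is half changed at 45% of the stretch of the path in which the bonds change. For the new bond to hydrogen, C8-H9 is half changed at 68% of that stretch. As to the sequence, the blind forecast that C7-C3 would change before C8-H9 along the path holds: along the path C8-H9 lags behind C7-C3. The forecast that the path would run in two stages does not hold: along the path the bonds change in one stage. For the place of the saddle point among the bond changes, the forecast that the transition state would be central holds: judged by how far the bond changes have come, the transition state is central.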